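`C1=C[CH2:5][N:4]([C:6](=[O:1])[N:7]2[CH2:2]CC3(CCN(Cc4ccccc4)CC3)C[CH2:3]2)O1`

How high is the barrier to turning the piperidine nitrogen N7 about its bond to the carbonyl carbon C6? The structure is `C1=C[CH2:5][N:4]([C:6](=[O:1])[N:7]2[CH2:2]CC3(CCN(Cc4ccccc4)CC3)C[CH2:3]2)O1`. C6 carries O1, N7 and N4, and N4 sits in a ring with C5 and an oxygen. C2 and C3 flank N7 in a piperidine whose far end is a spiro centre shared with another piperidine, which bears a benzyl group. No bond forms or breaks: this is a rotation around the carbon-nitrogen bond of a urea. The moving part is C6-N7. Structures and energies are those of a neural network potential named OrbMol v2.

A blind forecast came beforehand; it saw the drawing, the kind of step and a note on the starting form, and no number. The forecaster reasoned that C2 and C3 were constitutionally equivalent, so that turning N7 over swapped identical groups and left the ends almost level, apart from small differences in how the benzyl group or the ring holding N4 sat. In an ordinary tetrasubstituted urea, the forecaster recalled, the nitrogens shared the carbonyl and crowded each other, which kept the barrier modest. Here N4 carried the electronegative ring oxygen, sat in a small ring and was probably pyramidal, which made it a poor donor and pushed the rotation toward amide character. Relief of ground-state crowding in the twisted form was taken to offset part of this, and the gas phase offered the polar planar form no extra stabilisation. At the saddle point N7 was pictured pyramidalising, with C6-N7 stretching as its lone pair left conjugation, while N4 donated a little more in compensation.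

Gas-phase electronic energy is meant, measured from the starting minimum, where nothing else is named. This step has a 10.8 kcal/mol barrier in electronic energy. The path began from a single starting conformer. On the barrier in electronic energy the forecaster offered 12.5 kcal/mol, which is 1.7 kcal/mol too high. Thermal corrections give 10.7 kcal/mol as the free energy of activation at 298 K and one atmosphere (low modes after Grimme). The end lies 1.4 kcal/mol above the start in electronic energy. The forecast of 0.1 kcal/mol for end minus start in electronic energy ended up 1.3 kcal/mol too low. The drawing makes C2 and C3 equivalent: the two ends differ only in how the rest is folded. C2 and C3 trade places: C2 is on the side of O1 in the first minimum, C3 in the second minimum. In the first minimum the torsion O1-C6-N7-C2 is about 5°, at the saddle point 63°, in the second minimum about 155°. In the first minimum the dihedral angle O1-C6-N7-C3 is about -160°, at the saddle point -62°, in the second minimum about 0°. At the transition state C6-N7 is 1.43 Å; it is 1.36 Å in the first minimum and 1.37 Å in the second minimum. For the axis at the saddle point the forecast was 1.44 Å, 0.01 Å too long. The total of the bond angles around N7 moves from 358° through about 335° at the saddle point to 355°. The group joined through C6-N4 turns as well. C6-N4 moves from 1.43 Å in the first minimum to 1.36 Å at the transition state and to 1.44 Å in the second minimum. The departure from flat about C6-N4 runs from about 65° through about 20° at the saddle point to about 70°. C6-O1 keeps the value 1.21 Å from start to end. OrbMol v2 approximates ωB97M-V in def2-TZVPD. At the transition state C2 and C3 straddle the carbonyl plane and lean toward O1. Only one of the two paths over the top was followed.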